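`C/C(CC#N)=[C:4]1/[CH2:8][C:9](=O)[O:1]1`

C8-C9 and O1-C4 are the two bonds that break in `C/C(CC#N)=[C:4]1/[CH2:8][C:9](=O)[O:1]1>>CC(CC#N)=[C:4]=[CH2:8].O=[C:9]=[O:1]`. As drawn, from left to right, this step is a loss of carbon dioxide from a 4-alkylidene beta-lactone to an allene.

What does the reactant hold at the reacting atoms? Its four-membered ring runs through O1, C4, C8 and C9. C9 is the carbonyl carbon of the lactone, bonded to the ring oxygen O1 and doubly bonded to an oxygen outside the ring. C8 is a methylene carbon between C9 and C4. C4 is bonded to O1 and C8 in the ring, and outside the ring it has a double bond to a carbon that bears a methyl group and a cyanomethyl group.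

Which atoms make up the carbon dioxide? They are C9, O1 and the carbonyl oxygen. C9-O1 rises to a double bond, and C9 ends with two double bonds to oxygen.

Which atoms make up the allene? Its three-carbon chain is C8, C4 and the carbon with the methyl and cyanomethyl groups. C8-C4 rises to a double bond. C4 then stands between two double bonds and bears no hydrogen, and C8 is the methylene end of the allene.

Every barrier is taken from the reactant at its lowest located minimum; the geometries are those optimised in the gas phase, and a solvent model enters by single-point energies on them; every barrier here is an electronic energy at B3LYP-D3(BJ)/def2-SVP. This step has a barrier of 49.0 kcal/mol in the gas phase and one of 45.5 kcal/mol in a conductor-like polarizable continuum model of acetonitrile, and the shift is -3.5 kcal/mol. In the class as counted, 60 steps, the median of the shifts is -2.1 kcal/mol, and -3.6 kcal/mol to -0.5 kcal/mol is the span of eight in ten; this step, itself counted, lies within that span. Where a further step of this class comes in, take 2.1 kcal/mol off the value in the gas phase, and the result estimates that step's barrier in the conductor-like model of acetonitrile, the margin being 1.6 kcal/mol, the farthest that the span runs from its median; the margin is as wide as the shift scatters in the class and says nothing of a model's accuracy; the margin of this class is larger than half of its median shift (1.6 kcal/mol against 2.1 kcal/mol): in eight of ten counted steps the barrier shifts the same way, by -3.6 kcal/mol at one end and -0.5 kcal/mol at the other. With this step's own numbers the rule reads 49.0 kcal/mol less 2.1 kcal/mol, or 46.9 kcal/mol; computed in the conductor-like model of acetonitrile, the barrier is 45.5 kcal/mol, a distance of 1.4 kcal/mol, inside the margin; without the 2.1 kcal/mol of the rule the gap is 3.5 kcal/mol.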